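Student: How close can someone get to the barrier and the saddle-point geometry of this exchange when all they have is the drawn structures?

The forecaster could see the two reactants, `O=[C:7](O)[OH:8]` and `C[CH:2](C)[CH:3]=O`, and the two products, `C[CH:2](C)[C:7](=O)O` and `O=[CH:3][OH:8]`. It was also told which bonds change. It had no energy, no distance and no bond order from any calculation.

Let us read the drawing ourselves. In the aldehyde, C2 carries two methyl groups and is bonded to the aldehyde carbon C3. In the other reactant, C7 carries a doubly bonded oxygen and two hydroxyl groups, one of which is O8. In the products, C2 sits on C7 and O8 sits on C3. Two bonds form, C2-C7 and C3-O8. Two bonds break, C2-C3 and C7-O8. The reacting atoms C2, C3, O8 and C7 form a ring of four atoms at the transition state.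

Now the forecast. The forecaster reasoned that an exchange of two sigma bonds within a four-membered arrangement would suffer from poor orbital overlap. It thought that the two carbonyl groups could help somewhat by taking up electron density. The forecaster argued that a neutral hydroxyl group should be a poor leaving group, so it expected the barrier to be very high. On the position of the transition state, the forecaster reasoned that one carbon-carbon and one carbon-oxygen bond are traded for an equivalent pair, so the reaction energy should be close to zero. The forecaster concluded that the transition state should therefore be central, with both breaking bonds expected to be stretched but not severed. For C2-C3 it expected a marked stretch beyond a normal single bond. For C7-O8 the forecaster assumed a shorter bond to begin with and an oxygen that would tolerate long partial bonding poorly, so it expected a smaller value there than for C2-C3.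

The saddle point and the energies are the RGD1 data set's: electronic energies at B3LYP-D3/TZVP in the gas phase, each side as the set optimised it, each molecule on its own. The set assigned the saddle point to this reaction with a trained classifier and reports no path followed from it at a DFT level. Bond orders (Wiberg, IAO basis) and IAO charges are ours, at B3LYP-D3(BJ)/def2-SVP on the set's geometries.

Begin with the geometry of the four-atom ring. For the carbon-carbon bond that breaks, the optimised saddle point has a C2-C3 distance of 2.16 Å at the transition state. As to that distance, the forecast of 2.05 Å for C2-C3 came out 0.11 Å too short, which counts as a hit. The other breaking bond, between the carbonic acid carbon and its hydroxyl oxygen, shows a C7-O8 distance of 1.56 Å. The forecast of 1.85 Å for C7-O8 came out 0.29 Å too long. The two forming bonds complete the ring, with a C2-C7 distance of 2.11 Å and a C3-O8 distance of 1.69 Å.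

Distances of different bond types are hard to set against one another, and bond orders help here. Among the breaking bonds, the bond order of C7-O8 at the transition state, 0.65, is larger than that of C2-C3, 0.33. Among the forming bonds, the bond order of C2-C7 at the transition state, 0.39, is smaller than that of C3-O8, 0.52. Each bond can also be described by its share of the change between reactant and product: C2-C3 has made 67% of its change in bond order at the transition state, and C7-O8 has made 39% of its change in bond order. For the forming pair, C2-C7 has made 41% of its change in bond order, and C3-O8 has made 46% of its change in bond order. At the transition state, C7-O8 is less advanced than C2-C3. Over the whole ring, on average the four forming and breaking bonds stand at 48% of their change in bond order at the transition state, and the evenness of the four changes is expressed by a synchronicity of 0.87 at the transition state. On where the saddle point sits between the two sides, the blind forecast that the transition state would be central holds: the transition state is central.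

That leaves the energies. For the two sides, the data set's values give a reaction energy that comes to -15.5 kcal/mol. At this level, and for the separate molecules, that is more downhill than the forecaster's guess of close to zero. The way back from the acids has a 95.2 kcal/mol reverse barrier above the separate products. In the forward direction the saddle point stands at a barrier of 79.7 kcal/mol above the separate reactants. Regarding this height, the blind forecast of 72.0 kcal/mol for the barrier came out 7.7 kcal/mol too low.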